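`O=[C:7]1[CH2:6][C@@:4](c2ccoc2)(C(F)(F)F)[O:1]1`

The reactant is built on a four-membered ring. C4 bears a trifluoromethyl group and a furan ring, and it is bonded within the ring to the methylene C6 and the oxygen O1. C7 is the carbonyl carbon, joined to both C6 and O1.

The step as drawn is `O=[C:7]1[CH2:6][C@@:4](c2ccoc2)(C(F)(F)F)[O:1]1>>O=[C:7]=[CH2:6].FC(F)(F)[C:4](c1ccoc1)=[O:1]`. The bonds C6-C4 and O1-C7 break, while C6-C7 and C4-O1 each rise to a double bond.

The step drawn here, read from left to right, is a [2+2] cycloreversion of a beta-lactone to a ketene and a carbonyl compound.

What should the two groups on C4 do? The forecaster reasoned that the furan ring should feed electron density into positive character growing at C4 and should lower the barrier. The forecaster expected the opposite from the trifluoromethyl group, which should resist that charge and raise the barrier. It judged the fluorinated ketone to be a poor carbonyl that would rather be tetrahedral. The forecaster concluded that the step should stay uphill, since opening the small ring would be unable to pay for the broken single bonds and a destabilised ketone.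

How high is the saddle point? Energies are given in electronic energy at ωB97M-V/def2-TZVP//B3LYP-D3(BJ)/def2-SVP in the gas phase, unless something else is named, and a barrier is counted from the reactant at its lowest located minimum. The calculation places the step at a barrier of 58.0 kcal/mol in electronic energy above the reactant at its lowest located minimum at ωB97M-V/def2-TZVP//B3LYP-D3(BJ)/def2-SVP in the gas phase. The blind forecast of 47.0 kcal/mol for the barrier in electronic energy above the reactant at its lowest located minimum at ωB97M-V/def2-TZVP//B3LYP-D3(BJ)/def2-SVP in the gas phase lies 11.0 kcal/mol under the calculated value.

What becomes of that number as other terms enter? Zero-point energy is the first addition, and with it the step stands at a barrier of 55.3 kcal/mol in electronic energy with zero-point energy above the reactant at its lowest located minimum at ωB97M-V/def2-TZVP//B3LYP-D3(BJ)/def2-SVP in the gas phase. The enthalpy of activation is the enthalpy of the saddle point minus that of the reactant, with zero-point and thermal energy included in both. Its value here is a barrier of 55.6 kcal/mol in enthalpy above the reactant at its lowest located minimum at ωB97M-V/def2-TZVP//B3LYP-D3(BJ)/def2-SVP in the gas phase. The next term brings in temperature and disorder, and the step then needs a barrier of 55.2 kcal/mol in free energy (harmonic, 1 atm) above the reactant at its lowest located minimum at ωB97M-V/def2-TZVP//B3LYP-D3(BJ)/def2-SVP in the gas phase. A second treatment of the soft vibrations is available, and it yields a barrier of 54.9 kcal/mol in free energy (low modes after Grimme, 1 atm) above the reactant at its lowest located minimum at ωB97M-V/def2-TZVP//B3LYP-D3(BJ)/def2-SVP in the gas phase.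

The standard state is the last thing to vary. The two values for it are a barrier of 55.2 kcal/mol in free energy (harmonic, 1 M) above the reactant at its lowest located minimum at ωB97M-V/def2-TZVP//B3LYP-D3(BJ)/def2-SVP in the gas phase and a barrier of 54.9 kcal/mol in free energy (low modes after Grimme, 1 M) above the reactant at its lowest located minimum at ωB97M-V/def2-TZVP//B3LYP-D3(BJ)/def2-SVP in the gas phase.

What do other methods say about the same structures? Keeping the structures of the saddle point and of the minima on both sides as B3LYP-D3(BJ)/def2-SVP gave them, the barrier in electronic energy above the reactant at its lowest located minimum in the gas phase is 50.8 kcal/mol at B3LYP-D3(BJ)/def2-SVP, 50.9 kcal/mol at B3LYP/6-31G(d), 58.6 kcal/mol at M06-2X/6-31G(d) and 58.0 kcal/mol at ωB97M-V/def2-TZVP. Set against B3LYP-D3(BJ)/def2-SVP, B3LYP/6-31G(d)//B3LYP-D3(BJ)/def2-SVP moves the barrier, counted from the reactant at its lowest located minimum, by 0.1 kcal/mol, which counts as about the same, both in electronic energy in the gas phase. Set against B3LYP-D3(BJ)/def2-SVP, M06-2X/6-31G(d)//B3LYP-D3(BJ)/def2-SVP raises the barrier, counted from the reactant at its lowest located minimum, by 7.8 kcal/mol, both in electronic energy in the gas phase.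

Where does the step lead? It ends in ketene and the ketone. The method of the geometries yields a reaction energy in electronic energy between the minima at the two ends of the path at B3LYP-D3(BJ)/def2-SVP in the gas phase that comes to 23.7 kcal/mol. The energy of the home convention is a reaction energy in electronic energy between the minima at the two ends of the path at ωB97M-V/def2-TZVP//B3LYP-D3(BJ)/def2-SVP in the gas phase that comes to 27.0 kcal/mol. The last figure is a reaction energy in electronic energy between the separate, relaxed molecules of the two sides at ωB97M-V/def2-TZVP//B3LYP-D3(BJ)/def2-SVP in the gas phase that comes to 30.5 kcal/mol. The blind forecast of 24.0 kcal/mol for the reaction energy in electronic energy between the separate, relaxed molecules of the two sides at ωB97M-V/def2-TZVP//B3LYP-D3(BJ)/def2-SVP in the gas phase lies 6.5 kcal/mol under the calculated value.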